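What could the forecaster see? It had the structures, the list of bonds that change, the level and the medium, and it had no number of the calculation. The reaction as drawn is `C/[C:4](=[N:1]/O)[CH:6](C)[CH:9](C)[NH2:2]>>C/[C:4]([NH:1]O)=[CH:6]/C.[H]/[N:2]=[CH:9]/C`.

Start with what the drawing itself settles. On the left stands one molecule. C4 carries a methyl group and a double bond to N1, and N1 carries a hydroxyl group. C4 is joined to C6, which bears a methyl group and is joined to C9. C9 bears a methyl group and the amino nitrogen N2, and N2 holds H2. On the right stand two molecules. The C6-C9 bond breaks, the N2-H2 bond breaks, and the N1-H2 bond forms. C6-C4 rises to a double bond, C9-N2 rises to a double bond, and C4-N1 drops to a single bond. The reacting atoms H2, N1, C4, C6, C9 and N2 form a ring of six atoms at the transition state. The drawing leaves two things open: what the passage costs, and how far each change has gone at the top.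

The forecaster pictured a single cyclic flow of electrons. It reasoned that the loss of C6-C9 and N2-H2 would be paid for by N1-H2 and the new pi bond between C9 and N2. The forecaster judged the step to be uphill overall. It reasoned that C6-C9 would have to be stretched substantially before the pi systems could compensate. The forecaster concluded that this stretching would fix the height of the barrier. It pictured H2 close to midway between the two nitrogens. The forecaster reasoned that an uphill step would push the structure toward product, so that N1-H2 would be the shorter of the two bonds to H2. The forecaster concluded that the transition state would be central.

Each of these claims needs its own number, and an energy means nothing until its terms are fixed. Barriers are counted from the minimum at the reactant end of the path; unless something else is named they are given in electronic energy, in the gas phase, at M06-2X/def2-TZVP//B3LYP-D3(BJ)/def2-SVP.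

How high, then, is the climb? The step has a barrier in electronic energy above the minimum at the reactant end of the path at M06-2X/def2-TZVP//B3LYP-D3(BJ)/def2-SVP in the gas phase that comes to 51.4 kcal/mol. The blind forecast of 44.0 kcal/mol for the barrier in electronic energy above the minimum at the reactant end of the path at M06-2X/def2-TZVP//B3LYP-D3(BJ)/def2-SVP in the gas phase came out 7.4 kcal/mol too low.

And what separates the two ends of the path? The calculation arrives at a reaction energy of 24.9 kcal/mol in electronic energy between the minima at the two ends of the path at M06-2X/def2-TZVP//B3LYP-D3(BJ)/def2-SVP in the gas phase.

Energies say nothing about where the atoms stand, so the geometry has to be asked separately. Where is H2 at the top? The computed path has N2-H2 at 1.02 Å at the reactant end of the path and N2-H2 at 1.23 Å at the transition state. The forecast of 1.33 Å for N2-H2 came out 0.10 Å too long, which counts as a hit.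

The other side of the hydrogen needs the same check. The optimised structures have N1-H2 at 1.02 Å at the product end of the path and N1-H2 at 1.38 Å at the transition state. The forecast of 1.28 Å for N1-H2 came out 0.10 Å too short, which counts as a hit. But the guess that N1-H2 would be the shorter of the two bonds to H2 does not hold: at the transition state it is the longer.

What of the carbon skeleton? Its breaking bond appears as C6-C9 at 1.57 Å at the reactant end of the path and C6-C9 at 2.54 Å at the transition state.

Distances between different pairs of atoms cannot be compared directly, and the next question needs another measure. By bond order is meant the Wiberg bond order in the IAO basis, by charge the IAO charge, at B3LYP-D3(BJ)/def2-SVP. The three bonds that form or break have an N1-H2 bond order of 0.37 at the transition state, an N2-H2 bond order of 0.53 and a C6-C9 bond order of 0.23. The three bonds that only shift in order stand beside them with a C9-N2 bond order of 1.55, a C6-C4 bond order of 1.53 and a C4-N1 bond order of 1.30.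

Has charge moved among the atoms of the transfer? For N2 the calculation has -0.56 e on N2 at the reactant end of the path and -0.42 e on N2 at the transition state. For N1 it has -0.14 e on N1 at the reactant end of the path and -0.25 e on N1 at the transition state. H2 itself shows 0.24 e on H2 at the reactant end of the path and 0.24 e on H2 at the transition state.

One question remains: how far has each bond come at the top, measured against its whole change? N1-H2 has made 42% of its change in bond order, and N2-H2 has made 42% of its change in bond order. At the transition state, N2-H2 and N1-H2 are about equally far along. C6-C9 has made 76% of its change in bond order at the transition state. At the transition state, N1-H2 is less advanced than C6-C9. Along the path the bonds change in one stage. The three forming and breaking bonds have made 53% of their change in bond order on average at the transition state. The blind forecast that the transition state would be central holds: the saddle point is central.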